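`N[C:1](=[C:6](O)O)/[CH:8]=[CH:3]/N`

Look at the ring of four atoms in which everything happens: C1, C8, C3 and C6. In the open chain `N[C:1](=[C:6](O)O)/[CH:8]=[CH:3]/N` these four carbons stand in a row, C6 to C1 to C8 to C3, with two hydroxyl groups on C6 and an amino group each on C1 and C3. What has to change to reach `N[C:1]1=[CH:8][C@@H:3](N)[C:6]1(O)O`? C6-C3 forms, and that closes the ring. C6-C1 drops to a single bond, C1-C8 rises to a double bond, C8-C3 drops to a single bond. You can read all of that off the drawings. What the drawings leave open is this: how high is the barrier, and how long does a molecule wait before going over the barrier?

A word on the bookkeeping: barriers are counted from the minimum at the reactant end of the path; unless something else is named they are given in free energy (low modes after Grimme, 1 M), in the gas phase, at ωB97M-V/def2-TZVP//B3LYP-D3(BJ)/def2-SVP. For this ring closure the calculation finds a barrier of 37.5 kcal/mol in free energy (low modes after Grimme, 1 M) above the minimum at the reactant end of the path at ωB97M-V/def2-TZVP//B3LYP-D3(BJ)/def2-SVP in the gas phase.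

What do you do with such a number? Transition state theory turns a barrier, at one chosen temperature and for the gas phase, into a rate constant. The half-life is then the time after which half of the starting molecules are left at that rate constant.

Now the values. The theory returns an Eyring rate constant of 3.4 x 10^-11 s-1 at 353 K (80 °C), from the free energy (low modes after Grimme, 1 M) barrier carried to that temperature, and this yields a half-life of 651.8 y at 353 K (80 °C), from the free energy (low modes after Grimme, 1 M) barrier carried to that temperature. That is a time counted in centuries. At the second temperature you get an Eyring rate constant of 7.3 x 10^-9 s-1 at 393 K (120 °C), from the free energy (low modes after Grimme, 1 M) barrier carried to that temperature, which comes to a half-life of 3.0 y at 393 K (120 °C), from the free energy (low modes after Grimme, 1 M) barrier carried to that temperature. That is a time counted in years. How firmly may you lean on such figures? None of these times is sharper than the barrier behind it, and a barrier at this level may be off by 3 to 5 kcal/mol, which at room temperature is a factor of about 160 to 4,600 in rate.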